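In the reactant `C[C:4]#[N+:9][CH-:2][C:6](Cc1ccccc1)=[CH2:1]`, a methyl group sits on C4 and a benzyl group on C6. C2 carries one hydrogen and the formal negative charge; N9, between C2 and C4, carries the formal positive charge and is triple-bonded to C4. C1 is a methylene end, doubly bonded to C6, with two hydrogens and no other group. The phenyl ring of the benzyl group is joined to C6 through a methylene carbon, and none of its bonds is drawn as changing. The chain runs C1, C6, C2, N9, C4, and its two ends are the atoms that must join. The whole step reads `C[C:4]#[N+:9][CH-:2][C:6](Cc1ccccc1)=[CH2:1]>>C[C:4]1=[N:9][CH:2]=[C:6](Cc2ccccc2)[CH2:1]1`.

The product as drawn holds a five-membered ring. One bond forms, C4-C1, and it closes that ring. C4-N9 drops from a triple to a double bond, C6-C1 drops to a single bond, and C2-C6 rises to a double bond. The formal charges of the reactant are gone in the product, which is drawn neutral. The step drawn here, read from left to right, is a 1,5-electrocyclisation of a C-vinyl nitrile ylide.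

The drawing fixes which atoms end up bonded; the height of the path and the place of its transition state have to come from the calculation. Barriers are counted from the minimum at the reactant end of the path; unless something else is named they are given in electronic energy, in the gas phase, at B3LYP-D3(BJ)/def2-SVP. Likewise, by bond order is meant the Wiberg bond order in the IAO basis, by charge the IAO charge. The path runs in one stage.

Where does the transition state lie? The transition state comes at 33% of the stretch of the path in which the bonds change. The atoms to read are C4 and C1, the pair joined by the new bond. In the calculation, 33% into the stretch of the path in which the bonds change, the electronic energy at B3LYP-D3(BJ)/def2-SVP in the gas phase stands at 13.1 kcal/mol above the minimum at the reactant end of the path; C4-C1 is 2.40 Å long (bond order 0.32).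

How high is the barrier of the step? The calculation arrives at a barrier in electronic energy above the minimum at the reactant end of the path at B3LYP-D3(BJ)/def2-SVP in the gas phase that comes to 13.1 kcal/mol. Beside it stands a barrier in electronic energy above the minimum at the reactant end of the path at ωB97M-V/def2-TZVP//B3LYP-D3(BJ)/def2-SVP in the gas phase that comes to 10.2 kcal/mol.

How far has the bond change come at the transition state? Judged by how far the bond change has come at the transition state, 26% (under 40% early, over 60% late), the transition state is early; the per cent of the stretch says where it lies on the way, which is another measure.

At what point of the stretch is C4-C1 midway through its change? C4-C1 reaches half of its change at 51% of the stretch of the path in which the bonds change. C4-C1 is the bond to read again: 96% into the stretch of the path in which the bonds change, the electronic energy at B3LYP-D3(BJ)/def2-SVP in the gas phase stands at 23.6 kcal/mol below the minimum at the reactant end of the path; C4-C1 is 1.68 Å long (bond order 0.94). The point at 96% of that stretch is not the path's end: its energy stands 17.8 kcal/mol above the minimum at the product end of the path. The step has a reaction energy of -41.4 kcal/mol in electronic energy between the minima at the two ends of the path at B3LYP-D3(BJ)/def2-SVP in the gas phase. B3LYP-D3(BJ)/def2-SVP puts this step's reaction energy too high: on the same geometries ωB97M-V/def2-TZVP gives -50.4 kcal/mol.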